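Student: How high is the barrier of this ring closure, and how far does that number differ from one surrounding to the next?

Tutor: Let us start with the drawing: `COC(=O)[C:5]#[N+:6][S-:7].c1coc([C:1]2=[CH:2]CCC2)c1>>COC(=O)[C:5]1=[N:6][S:7][C@:1]2(c3ccco3)CCC[C@H:2]12`. Look at what sits on each reacting atom. In the first molecule, C5 carries the methyl ester group and has a triple bond to N6. N6 bears a formal plus charge and is joined to S7, and S7 bears a formal minus charge and has no other neighbour. In the second molecule, C1 carries the furan ring, attached through the furan carbon next to the ring oxygen, and has a double bond to C2. C2 carries one hydrogen, and C1 carries none. Each of these two alkene carbons also has a methylene neighbour in the cyclopentene ring.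

Now read across the arrow. S7 ends up on C1, the carbon with the furan ring, and C5 ends up on C2, the carbon with the hydrogen. Those are the two new bonds, S7-C1 and C5-C2, and both form in the same step. C2-C1 drops to a single bond. C5-N6 is a triple bond on the left and a double bond on the right. N6 and S7 stay joined, and neither bears a formal charge in the product. Three atoms from one partner, C5, N6 and S7, and two from the other, C1 and C2, make up a new ring of five atoms in the product. C1 there is bonded to S7, C2, a furan carbon and a methylene carbon. The ester group and the furan ring are drawn the same on both sides. The height of the pass between these two sides is what the drawing leaves open.

Each number in a solvent rests on single points at the gas-phase geometries, in electronic energy at B3LYP-D3(BJ)/def2-SVP, and is set against the gas phase; the barrier is counted from the complex of the two partners; up to 0.5 kcal/mol counts as about the same. For this step the calculation gives a barrier of 10.7 kcal/mol in the gas phase. Acetonitrile lowers the barrier by 0.7 kcal/mol in the conductor-like model and lowers it by 0.1 kcal/mol in SMD: the second counts as about the same as in the gas phase. Toluene lowers the barrier by 0.3 kcal/mol in the conductor-like model and raises it by 0.4 kcal/mol in SMD: both count as about the same as in the gas phase. Between the two solvents in the conductor-like model the barrier differs by 0.4 kcal/mol, which counts as about the same. The charges are IAO charges. The labelled atoms as drawn are C5, N6 and S7 of the ester-bearing molecule and C1 and C2 of the cyclopentene; at them the new bonds are C5-C2 and S7-C1, C5-N6 is triple on the left and double on the right, and C2-C1 is double on the left and single on the right. Signs aside, the labelled atoms bear about as much charge at the transition state as at the reactant end of the path. In every 100 steps computed alike whose labelled atoms bear about as much charge, signs aside, at the transition state, acetonitrile in the conductor-like model lowers the barrier in 46, raises it in 18 and leaves it about the same in 36: this step belongs to the 46 with the lower barrier; in SMD acetonitrile leaves this step's barrier about the same.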